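The forecaster could see the structures, the bonds that change, the level, the medium and what was asked; it could see no number from the calculation. The step as drawn: `s1c(c(C(=O)Nc2ncc(s2)F)cc1[C@H]1N(CCC1)C(=O)C[N:7]([CH2:9])CC)C.C(=O)(OC)[CH:3]=[CH2:5]>>O=C(c1c(sc(c1)[C@H]1N(C(=O)C[N:7]([CH2:9][CH2:5][CH:3]C(=O)OC)CC)CCC1)C)Nc1sc(F)cn1`.

As drawn, the step is an addition of a carbon radical to an alkene that carries an acceptor group.

Reading the drawing: C9 is the methylene carbon on N7 and is the radical site of the substrate. C5 is the terminal alkene carbon of the methyl acrylate, and C3 is the alkene carbon that bears the ester group. C9-C5 forms as a new bond, and C5-C3 falls to a single bond. In the product the radical site is on C3, next to the ester group.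

The forecaster reasoned that the lone pair on N7 would raise the energy of the singly occupied orbital on C9 and make that radical strongly nucleophilic. It expected the ester group to lower the acceptor orbital of the alkene and to put the largest coefficient on C5. The forecaster judged the polar match very good. Charge should flow from the amine fragment toward the acrylate at the saddle point, and that flow should bring the barrier down further. The forecaster argued that a carbon-carbon pi bond would be traded for a stronger sigma bond. It reasoned that the carbonyl would stabilise the product radical and that the stabilisation of the starting radical by nitrogen would be lost. It expected a clearly exothermic step and an early transition state with a long forming bond. The forecaster thought that the amide, the thiazole ring and the thiophene ring could bind the acrylate in the gas phase. It reasoned that part of that binding would have to be given up to bring the acrylate to C9. It expected a barrier above the intrinsic value for that reason.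

For the energies, the measure is gas-phase electronic energy, from the partners' complex. The origin of both energies and geometries is OrbMol v2, which is a neural network potential.

The step comes with a reaction energy of -19.8 kcal/mol from the first minimum to the last. The climb comes out as a barrier of 2.1 kcal/mol; the blind forecast of 7.0 kcal/mol for the barrier came out 4.9 kcal/mol too high. Just one starting conformer and arrangement of the partners was followed.

Now the geometry. For the alkene bond, the computation shows C5-C3 at 1.33 Å at the reactant end of the path, C5-C3 measuring 1.35 Å in the transition structure and C5-C3 measuring 1.48 Å at the product end of the path. The nitrogen side shows an N7-C9 length of 1.37 Å in the path's first minimum, N7-C9 measuring 1.36 Å at the saddle and N7-C9 measuring 1.45 Å at the path's end. The new bond has C9-C5 measuring 1.55 Å at the path's end. Then comes C9-C5 measuring 2.42 Å at the transition state, and the guess of 2.30 Å for C9-C5 ended up 0.12 Å too short. The potential stands in for ωB97M-V/def2-TZVPD.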